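`[CH2:9]=[S+:2][O-:6].FC(F)(F)[C:8]#[CH:3]>>FC(F)(F)[C:8]1=[CH:3][O:6][S:2][CH2:9]1`

`COC[C:9](COC)=[S+:2][O-:6].FC(F)(F)[C:8]#[CH:3]>>COC[C:9]1(COC)[S:2][O:6][CH:3]=[C:8]1C(F)(F)F`

As drawn, from left to right, either reaction is a 1,3-dipolar cycloaddition of a sulfine (a thiocarbonyl oxide) to an alkyne.

One change separates the two structures: C9 of the hydrogen member carries two hydrogens, and C9 of the methoxymethyl member carries two methoxymethyl groups in their place. Everything else in the reactants is identical. C9 is the carbon of the sulfine, double-bonded to S2, and S2 carries O6; the drawing puts a formal plus on S2 and a formal minus on O6. The partner in both reactions is the same terminal alkyne: C8 bears a trifluoromethyl group, C3 bears a hydrogen, and the two carbons are triply bonded. Each methoxymethyl group is attached to C9 through its methylene carbon, with the ether oxygen one atom beyond that carbon. The changed groups therefore sit directly on a reacting atom, one that gains a bond.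

Two bonds form in both members: C9-C8 and O6-C3. Nothing is drawn as breaking outright. C9-S2 drops to a single bond, and C8-C3 drops to a double bond. The formal charges are gone in the products. Each product is a five-membered ring running C9, S2, O6, C3, C8 and back to C9, with the trifluoromethyl group on C8 and a hydrogen on C3. In the hydrogen member's product C9 is a ring methylene; in the methoxymethyl member's product C9 holds both methoxymethyl groups.

The zero of both barriers is the separated molecules; the numbers compared are barriers at B3LYP-D3(BJ)/def2-SVP in the gas phase; one set of geometries, from B3LYP-D3(BJ)/def2-SVP, serves both kinds of energy, and the harmonic frequencies come from there too; at 1.0 kcal/mol or less a gap counts as too close to call; to get the zero-point-corrected energy, the harmonic vibrations' zero-point energy is added to the electronic energy.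

In electronic energy one finds a barrier of 7.9 kcal/mol for the hydrogen member and of 4.1 kcal/mol for the methoxymethyl member; the gap is 3.8 kcal/mol, and the lower barrier is the methoxymethyl member's.

The hydrogen member's barrier stands at 9.2 kcal/mol and the methoxymethyl member's at 5.3 kcal/mol in the zero-point-corrected energy: the two lie 3.9 kcal/mol apart, and the methoxymethyl member has the lower barrier.

With the change of the kind of energy the hydrogen member's barrier moves by +1.3 kcal/mol and the methoxymethyl member's by +1.2 kcal/mol; the gap, the methoxymethyl member's barrier less the hydrogen member's, goes from -3.8 kcal/mol to -3.9 kcal/mol: a move of 0.1 kcal/mol.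

Across 562 counted pairs of 457 reactions in this class, the median size of a barrier's move is 1.0 kcal/mol, that of a gap's move 0.1 kcal/mol; 0.3 kcal/mol or less holds for eight of ten gaps; of the 276 pairs whose gap is called in electronic energy, the order is kept in the zero-point-corrected energy by 256, turned round by none and too close to call for 20; the count holds this pair too.

Turning to a further pair of the class, the gap in the zero-point-corrected energy is usually found within 0.3 kcal/mol of the gap in electronic energy; a single barrier is another matter: its median move, 1.0 kcal/mol, is at least twice the gap's, 0.1 kcal/mol; these numbers leave aside how near the harmonic treatment comes to the truth.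

Here the gap moves by 0.1 kcal/mol and so lies within the 0.3 kcal/mol that eight of ten keep; and the order stands: the lower barrier is the methoxymethyl member's in electronic energy and in the zero-point-corrected energy.

How often such an estimate holds was counted on some computed cases of the class; for further cases it may hold less often.

A basis as small as def2-SVP describes oxidised sulfur poorly. B3LYP-D3(BJ)/def2-SVP puts the electronic barriers too low: on the same geometries ωB97M-V/def2-TZVP gives 17.8 kcal/mol for the hydrogen member and 16.0 kcal/mol for the methoxymethyl member.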